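The 3-cyanophenyl member: `C[N+:6]([B-:3](F)(F)[CH2:5][C:4](c1cccc(C#N)c1)=[CH2:7])=[CH2:2]>>C[N:6]([B:3](F)F)[CH2:2][CH2:7][C:4](c1cccc(C#N)c1)=[CH2:5]`

The 4-fluorophenyl member: `C[N+:6]([B-:3](F)(F)[CH2:5][C:4](c1ccc(F)cc1)=[CH2:7])=[CH2:2]>>C[N:6]([B:3](F)F)[CH2:2][CH2:7][C:4](c1ccc(F)cc1)=[CH2:5]`

As drawn, from left to right, either reaction is a transfer of the allyl group from boron to the imine carbon within the adduct of an allylborane with an imine, over a ring of six, giving an aminoborane.

Single change between the two structures: the group on C4 is a 3-cyanophenyl ring in the 3-cyanophenyl member and a 4-fluorophenyl ring in the 4-fluorophenyl member; every other atom is drawn alike. The cyano group stands meta and the fluorine para, both counted from the ring carbon bonded to C4.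

Each reactant is a single molecule with two formal charges. N6 is positive: it carries a methyl group, a double bond to the methylene C2, and a single bond to B3. B3 is negative: it carries two fluorine atoms and the allyl unit, attached through the methylene C5. C5 is bonded to C4, and C4 has a double bond to the terminal methylene C7.

In both members, C7-C2 forms and C5-B3 breaks. In the same step, C4-C5 rises to a double bond, C7-C4 drops to a single bond, and N6-C2 drops to a single bond.

C4 neither gains nor loses a neighbour, and it is bonded to C5 and C7 on both sides of the arrow. The changed ring therefore sits next to both atoms where a bond is made or broken, with the cyano group or the fluorine further off on that ring.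

In each product, N6 is neutral and carries its methyl group, B3 with its two fluorine atoms, and C2. C2 is joined through C7 to C4, which bears the aryl ring and the terminal methylene C5.

No lower barrier is named where the two lie within 1.0 kcal/mol; each structure is the one optimised in the gas phase, with the solvent model added by a single-point calculation; the numbers compared are electronic energies at B3LYP-D3(BJ)/def2-SVP; the zero of both barriers is the reactant at its lowest located minimum.

The barriers in the gas phase are 13.6 kcal/mol for the 3-cyanophenyl member and 11.3 kcal/mol for the 4-fluorophenyl member, a gap of 2.3 kcal/mol with the 4-fluorophenyl member as the lower.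

In a conductor-like polarizable continuum model of acetonitrile, the 3-cyanophenyl member has a barrier of 15.8 kcal/mol and the 4-fluorophenyl member one of 14.3 kcal/mol: the 4-fluorophenyl member has the lower barrier, by 1.5 kcal/mol.

Going from the gas phase to the conductor-like model of acetonitrile, the barrier of the 3-cyanophenyl member moves by +2.2 kcal/mol, that of the 4-fluorophenyl member by +3.0 kcal/mol; taken as the 4-fluorophenyl member's barrier less the 3-cyanophenyl member's, the gap is -2.3 kcal/mol in the gas phase and -1.5 kcal/mol in the conductor-like model of acetonitrile, a move of 0.8 kcal/mol.

With 101 pairs of 97 reactions of this class counted, a barrier's move has a median size of 2.2 kcal/mol, a gap's move one of 0.5 kcal/mol, and eight of ten gaps move by no more than 1.0 kcal/mol; where the gap is called in the gas phase, in 71 pairs, the order holds in the conductor-like model of acetonitrile in 61, turns in none and is too close to call in 10; the count takes in this pair too.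

For a further pair of this class, the gap in the gas phase stands for the gap in the conductor-like model of acetonitrile, give or take 1.0 kcal/mol in eight cases of ten; a single barrier is another matter: its median move, 2.2 kcal/mol, is at least twice the gap's, 0.5 kcal/mol; these numbers leave aside how near the continuum model comes to the truth.

For this pair the gap's move is 0.8 kcal/mol: within the 1.0 kcal/mol that covers eight cases of ten; and the order stands: the lower barrier is the 4-fluorophenyl member's in the gas phase and in the conductor-like model of acetonitrile.

How often such an estimate holds was counted on some computed cases of the class; for further cases it may hold less often.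

Each member's transition state is a boat; the chair paths are not compared here.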